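Bonds to make and break in `C[B:1](C)[C@H:9]1[CH:2]=[CH:3][C:6](F)=[CH:8]1>>C[B:1](C)[C@@H:2]1[CH:9]=[CH:8][C:6](F)=[CH:3]1`: B1-C2 forms and B1-C9 breaks. Boron carries two methyl groups and starts out on C9, a ring carbon with one hydrogen. The ring has five carbons, C9, C2, C3, C6 and C8, and fluorine is bonded to C6 in both drawings. C2 is a direct ring neighbour of C9, so boron's new partner is the next atom along the ring.

Now the drawn double bonds. On the left they are C2-C3 and C6-C8; on the right they are C9-C8 and C3-C6. So C2-C3 drops to a single bond, and so does C6-C8, while C9-C8 rises to a double bond, and so does C3-C6.

The step drawn here, read from left to right, is a [1,5]-sigmatropic shift of a boryl group around a cyclopentadiene ring. The two sides of this step are mirror images of one molecule, which a drawing without stereo marks does not show: the step is degenerate.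

Note to self on where the structures come from: the saddle point and the minima on both sides were optimised at B3LYP-D3(BJ)/def2-SVP in gas phase, and every other level in these notes is a single point on those geometries. Two things are open. How high is the saddle point above the reactant? And how far does that figure differ from level to level?

A convention for these notes: energies are given in electronic energy at B3LYP-D3(BJ)/def2-SVP in the gas phase, unless something else is named, and a barrier is counted from the reactant at its lowest located minimum. The climb from the reactant comes out as a barrier in electronic energy above the reactant at its lowest located minimum at B3LYP-D3(BJ)/def2-SVP in the gas phase that comes to 5.9 kcal/mol. For the two sides, the calculation has a reaction energy in electronic energy between the separate, relaxed molecules of the two sides at B3LYP-D3(BJ)/def2-SVP in the gas phase that comes to 0.0 kcal/mol.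

Now the single points, one level at a time. What does M06-2X/6-31G(d) make of this step? Here the computed climb is a barrier in electronic energy above the reactant at its lowest located minimum at M06-2X/6-31G(d)//B3LYP-D3(BJ)/def2-SVP in the gas phase that comes to 4.2 kcal/mol. The two sides stand at a reaction energy in electronic energy between the separate, relaxed molecules of the two sides at M06-2X/6-31G(d)//B3LYP-D3(BJ)/def2-SVP in the gas phase that comes to 0.0 kcal/mol. Set against B3LYP-D3(BJ)/def2-SVP, M06-2X/6-31G(d)//B3LYP-D3(BJ)/def2-SVP lowers the barrier, counted from the reactant at its lowest located minimum, by 1.7 kcal/mol, both in electronic energy in the gas phase.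

The last two levels on my list share a basis set and differ in functional, and I take them one behind the other. What comes out at ωB97M-V/def2-TZVP? On those geometries the figure is a barrier in electronic energy above the reactant at its lowest located minimum at ωB97M-V/def2-TZVP//B3LYP-D3(BJ)/def2-SVP in the gas phase that comes to 5.7 kcal/mol. Across the step the figure is a reaction energy in electronic energy between the separate, relaxed molecules of the two sides at ωB97M-V/def2-TZVP//B3LYP-D3(BJ)/def2-SVP in the gas phase that comes to 0.0 kcal/mol. Set against B3LYP-D3(BJ)/def2-SVP, ωB97M-V/def2-TZVP//B3LYP-D3(BJ)/def2-SVP moves the barrier, counted from the reactant at its lowest located minimum, by 0.2 kcal/mol, which counts as about the same, both in electronic energy in the gas phase.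

That leaves ωB97X-D/def2-TZVP. On the same geometries the figure is a barrier in electronic energy above the reactant at its lowest located minimum at ωB97X-D/def2-TZVP//B3LYP-D3(BJ)/def2-SVP in the gas phase that comes to 6.2 kcal/mol. Across the step, the entry is a reaction energy in electronic energy between the separate, relaxed molecules of the two sides at ωB97X-D/def2-TZVP//B3LYP-D3(BJ)/def2-SVP in the gas phase that comes to 0.0 kcal/mol. Set against B3LYP-D3(BJ)/def2-SVP, ωB97X-D/def2-TZVP//B3LYP-D3(BJ)/def2-SVP moves the barrier, counted from the reactant at its lowest located minimum, by 0.3 kcal/mol, which counts as about the same, both in electronic energy in the gas phase.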